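`C=[C:3](C)[C:7](=O)/[CH:6]=[CH:9]\O`

Both reactions share one carbon skeleton and one set of changing bonds. In each reactant an isopropenyl carbon, C3, is bonded to the carbonyl carbon C7, which carries the C6-C9 double bond on its other side. In each product C3 sits on C9, and C7 is the central carbon of a ketene unit. Between reactant and product C3-C9 forms and C7-C3 breaks. C7-C6 rises to a double bond, and C9-C6 drops to a single bond. The reacting atoms C3, C7, C6 and C9 form a ring of four atoms at the saddle point.

The hydroxy member is `C=[C:3](C)[C:7](=O)/[CH:6]=[CH:9]\O>>C=[C:3](C)[C@@H:9](O)[CH:6]=[C:7]=O`, and the amino member is `C=[C:3](C)[C:7](=O)/[CH:6]=[CH:9]\N>>C=[C:3](C)[C@H:9](N)[CH:6]=[C:7]=O`. The one change is the group on C9, a hydroxy group in one case and an amino group in the other. C9 is an atom that gains a bond, and the varied group is attached directly to it. What does the exchange do to the barrier? How far has each of the two forming and breaking bonds changed at either saddle point? Where does each reaction stand in energy on its product side?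

For the energies, the level is B3LYP-D3/TZVP in the gas phase and the energies are given in electronic energy, unless something else is named; a barrier is counted from the reactant as the data set optimised it on its own. The energies are the RGD1 data set's own, at B3LYP-D3/TZVP; the set assigned each saddle point to its reaction with a trained classifier and reports no path followed from any of them at a DFT level; bond orders and charges are ours, at B3LYP-D3(BJ)/def2-SVP on the data set's geometries. For the barrier the calculation gives this result: going from the amino member to the hydroxy member raises the barrier in electronic energy at B3LYP-D3/TZVP in the gas phase (above the reactant as the data set optimised it on its own) by 5.1 kcal/mol, from 70.3 kcal/mol to 75.4 kcal/mol.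

The two saddle points are then set side by side, and the bond orders are of Wiberg's kind, in the IAO basis, at B3LYP-D3(BJ)/def2-SVP on the data set's geometries. The varied group stands on C9. The bond to ask about at this point is C3-C9, the one that forms at that atom. According to the calculation, the two members are about the same in the share of its change in bond order that C3-C9 has made and the synchronicity, all at the transition state. The other bond of C3 is C7-C3, which breaks at the carbonyl carbon, two atoms from the varied group. For this bond the calculation finds that the share of its change in bond order that C7-C3 has made at the transition state of the hydroxy member, 38%, is smaller than that at the transition state of the amino member, 51%. Averaged over both bonds, the mean share of their change in bond order that the two forming and breaking bonds have made at the transition state of the amino member, 49%, is larger than that at the transition state of the hydroxy member, 42%. On the position of the saddle point, the transition state is central in both members. On the product side the calculation finds that the reaction energy in electronic energy at B3LYP-D3/TZVP in the gas phase (between the molecules of the two sides, each as the data set optimised it on its own) for the amino member, 24.1 kcal/mol, is higher than that for the hydroxy member, 21.4 kcal/mol.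

Which quantity at the transition state goes with the barrier in this pair?

In this pair the lower barrier in electronic energy at B3LYP-D3/TZVP in the gas phase goes with the larger share of its change in bond order that C7-C3 has made at the transition state.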